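Question: for `c1c[cH:5][n:4][n:1][cH:3]1.COB(OC)[C:7]#[CH:6]>>COB(OC)[c:7]1[cH:5]cc[cH:3][cH:6]1.[N:1]#[N:4]`, how far have the reacting bonds come at the transition state, and how high is the barrier? The step drawn here, read from left to right, is a Diels-Alder reaction of a triazine or pyridazine with an alkyne in which dinitrogen leaves in the same kinetic step. From the saddle point the path followed at this level leads down to the aromatic ring and dinitrogen and passes the bicyclic adduct's geometry without stopping at a minimum.

The answer starts from the drawing. In this step, partner A is `c1c[cH:5][n:4][n:1][cH:3]1`, which bears N1, C3, N4 and C5, and partner B is `[CH:6]#[C:7]B(OC)OC`, which bears C6 and C7. Partner A is a six-membered ring in which N1 and N4 are neighbours, C3 is bonded to N1, and C5 is bonded to N4. C3 and C5 stand opposite each other in the ring, and each carries a hydrogen atom. Partner B has a carbon-carbon triple bond between C6 and C7. C6 carries a hydrogen atom, and C7 carries the boron atom with its two methoxy groups. Two bonds form, C3-C6 and C5-C7, and two break, C3-N1 and N4-C5. N1 and N4 leave as dinitrogen, and the remaining atoms make up a new six-membered ring with the boron group on C7. Does the boron-bearing end of the alkyne bond to the ring at the same pace as C6? Do the two ring bonds respond as soon as the new bonds begin to form?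

The geometry comes next. The saddle point has a single imaginary frequency of 533i cm-1, and the optimised structure there has lengths of 1.97 Å for C3-C6 and 2.31 Å for C5-C7 and 1.40 Å for C3-N1 and 1.38 Å for N4-C5 at the transition state. The path opens with C3-N1 measuring 1.33 Å at the reactant end of the path and N4-C5 measuring 1.33 Å. It ends with C3-C6 measuring 1.40 Å at the product end of the path and C5-C7 measuring 1.41 Å.

How far has each bond come? Here the charges are IAO charges and the bond orders are of Wiberg's kind, in the IAO basis, at B3LYP-D3(BJ)/def2-SVP. C3-C6 stands at 33% of its change in bond order at the transition state, and C5-C7 stands at 22% of its change in bond order. Among the breaking bonds, C3-N1 stands at 20% of its change in bond order, and N4-C5 stands at 16% of its change in bond order. On average the four forming and breaking bonds stand at 23% of their change in bond order, and the saddle point is early.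

What is the sequence of events? Along the path C3-N1 lags behind C3-C6, along the path C5-C7 changes before N4-C5, and along the path C3-N1 and N4-C5 change together. The path runs in two stages through a single transition state, with no minimum between them. Which motions carry the system across the saddle? C3-C6 makes up 70% of the stretching of the four forming and breaking bonds in the imaginary mode, and C5-C7 makes up 27% of the stretching of the four forming and breaking bonds in the imaginary mode.

How high is the climb? Energies are given in free energy (harmonic, 1 atm) at ωB97M-V/def2-TZVP//B3LYP-D3(BJ)/def2-SVP in the gas phase and a barrier is counted from the complex of the two partners, unless something else is named. The calculation gives a barrier of 35.0 kcal/mol at ωB97M-V/def2-TZVP//B3LYP-D3(BJ)/def2-SVP in the gas phase, in free energy (harmonic, 1 atm), above the complex of the two partners.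

What does bending each partner cost? The electronic distortion energy of partner B at B3LYP-D3(BJ)/def2-SVP in the gas phase, 11.6 kcal/mol, is smaller than that of partner A, 27.6 kcal/mol. In the energy balance of the saddle point, the 27.6 kcal/mol of electronic energy to distort partner A, the 11.6 kcal/mol of electronic energy to distort partner B and the electronic interaction energy of -16.6 kcal/mol between them add up to the barrier of 22.6 kcal/mol in electronic energy above the separated molecules at B3LYP-D3(BJ)/def2-SVP in the gas phase.

Where does the step end? In the computed profile, the step ends with a reaction energy of -90.4 kcal/mol at ωB97M-V/def2-TZVP//B3LYP-D3(BJ)/def2-SVP in the gas phase, in free energy (harmonic, 1 atm), between the minima at the two ends of the path.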